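`CN[C:6](=O)/[C:7]([OH:2])=[CH:8]/O`

Two bonds as drawn decide this step: C6-C8 forms and C6-C7 breaks. In the reactant `CN[C:6](=O)/[C:7]([OH:2])=[CH:8]/O` the amide carbon C6 is attached to C7, the carbon that bears the hydroxyl oxygen O2, and C7 is joined to C8 by a double bond. In the product `[H]/[O+:2]=[C-:7]\[CH:8](O)[C:6](=O)NC` the amide carbon is attached to C8, so the amide group has moved from one carbon to its neighbour.

What is left at the carbon that the amide group leaves? In the drawn product C7 keeps two neighbours, O2 and C8, and carries a formal negative charge, while O2 carries a formal positive charge. C7-C8 drops to a single bond. C7-O2 rises to a double bond.

Which atoms take part at the saddle point? They are C6, C7 and C8, and at the saddle point the reacting atoms form a ring of three atoms. The geometries of this saddle point and of the minima on both sides were optimised at B3LYP-D3(BJ)/def2-SVP in the gas phase; each of the other levels is a single point on those geometries.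

How high is the barrier, and by how much does the number move when the level is changed? A convention comes before any answer: unless something else is named, an energy here is an electronic energy at B3LYP-D3(BJ)/def2-SVP in the gas phase, and a barrier is counted from the minimum at the reactant end of the path.

What happens when the dispersion term is left out of the geometry's own level? The calculation gives this answer: in electronic energy in the gas phase, the change from B3LYP-D3(BJ)/def2-SVP to B3LYP/def2-SVP//B3LYP-D3(BJ)/def2-SVP moves the barrier, counted from the minimum at the reactant end of the path, by 0.4 kcal/mol, which counts as about the same.

What does the step to the second of the other levels do? According to the calculation, in electronic energy in the gas phase, the change from B3LYP-D3(BJ)/def2-SVP to M06-2X/def2-TZVP//B3LYP-D3(BJ)/def2-SVP lowers the barrier, counted from the minimum at the reactant end of the path, by 1.1 kcal/mol.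

And the third? Here, in electronic energy in the gas phase, the change from B3LYP-D3(BJ)/def2-SVP to ωB97M-V/def2-TZVP//B3LYP-D3(BJ)/def2-SVP lowers the barrier, counted from the minimum at the reactant end of the path, by 2.5 kcal/mol.

With the shifts told, where do the barriers themselves stand, level by level in the same order? The calculation finds that on the geometries optimised at B3LYP-D3(BJ)/def2-SVP, the saddle point's and those of the minima on both sides, the barrier in electronic energy above the minimum at the reactant end of the path in the gas phase comes to 69.1 kcal/mol at B3LYP-D3(BJ)/def2-SVP, 69.5 kcal/mol at B3LYP/def2-SVP, 68.0 kcal/mol at M06-2X/def2-TZVP and 66.6 kcal/mol at ωB97M-V/def2-TZVP.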